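`O=[C:1]([N:3]=[N+:5]=[N-:9])[c:2]1cccc(Cc2ccccc2)c1`

Notes to self on this acyl azide. The reacting atoms sit at one end of the molecule: the carbonyl carbon C1 holds its oxygen, the azide chain through N3, and the benzene ring through C2. The two ring carbons next to C2 carry only hydrogen, and the benzyl group stands meta to C2, its methylene carbon linking the first ring to a second, phenyl ring.

The step as drawn: `O=[C:1]([N:3]=[N+:5]=[N-:9])[c:2]1cccc(Cc2ccccc2)c1>>[N:9]#[N:5].O=[C:1]=[N:3][c:2]1cccc(Cc2ccccc2)c1`.

The step drawn here, read from left to right, is a Curtius rearrangement.

Start with the azide chain. N3 is singly bonded to C1 and doubly bonded to N5. N5 carries the formal plus charge and N9, at the end of the chain, carries the formal minus charge. N3 is the one nitrogen of the three bonded to carbon.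

One molecule goes in and two come out. Two bonds break, C2-C1 and N3-N5, and one new bond forms, C2-N3, between the ring carbon and the nitrogen. C1-N3 rises to a double bond. N5-N9 rises to a triple bond, and these two atoms leave as dinitrogen, with both formal charges gone. In the other product, an isocyanate, the ring now stands on N3, and C1 bears just two atoms, N3 and the oxygen, with a double bond to each. The carbon-oxygen double bond is drawn on both sides of the arrow, and the benzyl group is untouched.

The geometries come from B3LYP-D3(BJ)/def2-SVP; the barriers, electronic energies in the gas phase, count from the reactant at its lowest located minimum.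

From M06-2X/def2-TZVP to ωB97M-V/def2-TZVP this step's barrier goes from 36.0 kcal/mol to 31.8 kcal/mol: by -4.2 kcal/mol.

Of its class 203 steps are computed alike: for them that move has a median of -3.8 kcal/mol, and eight of ten lie between -4.3 kcal/mol and -3.4 kcal/mol: this step lies inside that span.

For a next step of this class computed alike: add the class's median to the barrier at M06-2X/def2-TZVP and allow for 0.5 kcal/mol: so near the sum came to the barrier at ωB97M-V/def2-TZVP in eight of ten or more of these steps.

Held against this step: the sum, 32.2 kcal/mol, lies 0.4 kcal/mol from the barrier at ωB97M-V/def2-TZVP, 31.8 kcal/mol: inside the allowance.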